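`CN1N([CH:3](C)[OH:1])C1(C)C`

Start with the groups: one carbon, C3, carries a methyl group, a hydroxyl group, a hydrogen and a ring nitrogen, as you can read from `CN1N([CH:3](C)[OH:1])C1(C)C>>CN1N([C:3](C)=[O:1])C1(C)C.[H][H]`. In this step a hydrogen-hydrogen bond forms, a carbon-hydrogen bond breaks, a hydrogen-oxygen bond breaks and a carbon-oxygen single bond becomes a double bond; the steps of its class, steps that start from one molecule, taken from two public data sets and computed anew, all share this pattern of bonds between the same elements. The sorting looks at the changing bonds and at which of them share an atom, at nothing beyond in the molecule; the members hold up to 9 non-hydrogen atoms. What kind of ring holds that nitrogen? It is a three-membered ring of two nitrogens and one carbon; the other nitrogen carries a methyl group and the ring carbon carries two methyl groups. Now, which hydrogens are at stake? H3 stands on C3 and H1 on O1, so the two start on neighbouring atoms, joined through C3-O1. What has to happen to them? C3-H3 breaks, O1-H1 breaks, and H1-H3 forms, so these two hydrogens leave as a molecule of dihydrogen. C3-O1 rises to a double bond. And what is new in the other product? You now have an acetyl group on the ring nitrogen, with C3 bearing O1 as a carbonyl oxygen. How do the reacting atoms lie at the saddle point? H1, O1, C3 and H3 form a ring of four atoms there. The geometries come from B3LYP-D3(BJ)/def2-SVP; the barriers, electronic energies in the gas phase, count from the minimum at the reactant end of the path. Between B3LYP/def2-SVP and B3LYP-D3(BJ)/def2-SVP this step's barrier moves by -0.7 kcal/mol: from 82.6 kcal/mol to 81.9 kcal/mol. Its class, 106 steps computed alike, has a median of -0.5 kcal/mol for that change, with eight of ten from -1.0 kcal/mol to -0.3 kcal/mol: this step lies inside that span. A small median move, -0.5 kcal/mol: the allowance is what to mind; take the barrier at B3LYP/def2-SVP of a next step computed alike and add the median of its class; the barrier at B3LYP-D3(BJ)/def2-SVP should lie within 0.5 kcal/mol of that: it held in eight of ten or more of these steps. With nothing added this step's barriers at B3LYP/def2-SVP and at B3LYP-D3(BJ)/def2-SVP lie 0.7 kcal/mol apart; once the median is added the distance is 0.2 kcal/mol (the sum: 82.1 kcal/mol): within the allowance. This step is one of the 106 steps counted.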